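I start with the drawing. `CO[c:2]1[cH:8][cH:9]o[cH:5]1` is a five-membered ring with one oxygen. A methoxy group sits on C2. C2 is bonded to C5 and to C8. C5 and C9 are the two ring carbons joined to the ring oxygen, and each carries a hydrogen. C8 lies between C2 and C9. The other molecule is `[O:1]=[CH:4]C(F)(F)F`. Its reacting pair is C4 and O1, joined by a double bond. C4 carries a trifluoromethyl group and a hydrogen.

What can happen? C5 and C9 are the ring ends that take new bonds. C4 and O1 are the ends that meet them. I see two ways to pair them. On the meta paths, C5-C4 forms and C9-O1 forms. On the para paths, C9-C4 forms and C5-O1 forms. Every path turns C4-O1 into a single bond. Each pairing comes under two names, exo and endo, and I now have four paths. In all four, the reacting atoms form a ring of six atoms at the transition state. Written out for the exo meta path, the change is `CO[c:2]1[cH:8][cH:9]o[cH:5]1.FC(F)(F)[CH:4]=[O:1]>>CO[C:2]1=[CH:8][C@H:9]2O[C@@H:5]1[C@H:4](C(F)(F)F)[O:1]2`.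

What would one expect from these structures alone? The forecaster reasoned that the methoxy group on C2 would push electron density onto the neighbouring C5. It reasoned that C5 would then be the more nucleophilic end. The forecaster expected barriers on the two meta paths to sit below those on the two para paths. On the para paths the less enriched C9 would have to attack C4, and the help of the methoxy group would be wasted. Within each pair the forecaster judged that the exo approach should lie below the endo one. It argued that the aldehyde had no pi system to help an endo approach. The forecaster reasoned that the meta-para gap should exceed the exo-endo gap.

What follows is electronic energy at ωB97M-V/def2-TZVP on geometries from B3LYP-D3(BJ)/def2-SVP in the gas phase wherever nothing else is named, with each barrier counted from the separated molecules. Now the four barriers: the blind forecast that the barriers would rise in the order the exo meta path, the endo meta path, the exo para path and the endo para path does not hold: in rising order of the barrier in electronic energy above the separated molecules at ωB97M-V/def2-TZVP//B3LYP-D3(BJ)/def2-SVP in the gas phase: the endo meta path, 8.5 kcal/mol; the exo meta path, 9.7 kcal/mol; the endo para path, 12.6 kcal/mol; the exo para path, 15.6 kcal/mol.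

I go to the transition states next, one path at a time. By bond order is meant the Wiberg bond order in the IAO basis, by charge the IAO charge, at B3LYP-D3(BJ)/def2-SVP. I take the exo meta path. On average the two forming bonds stand at 49% of their change in bond order at the transition state of the exo meta path, and at the transition state of the exo meta path, C9-O1 is less advanced than C5-C4. This structure has a synchronicity of 0.66 at the transition state of the exo meta path.

Then the endo meta path. On average the two forming bonds stand at 49% of their change in bond order at the transition state of the endo meta path, and at the transition state of the endo meta path, C5-C4 is further along than C9-O1. I note a synchronicity of 0.67 at the transition state of the endo meta path.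

On to the exo para path. On average the two forming bonds stand at 49% of their change in bond order at the transition state of the exo para path, and at the transition state of the exo para path, C9-C4 is further along than C5-O1. Here I read a synchronicity of 0.73 at the transition state of the exo para path.

I finish this round with the endo para path. On average the two forming bonds stand at 47% of their change in bond order at the transition state of the endo para path, and C9-C4 is further along than C5-O1 at the transition state of the endo para path. The calculation has a synchronicity of 0.72 at the transition state of the endo para path.

The transition state is central in all four paths.

How does the aldehyde oxygen look at these saddle points? For the two meta paths I have O1 with a charge of -0.52 e at the transition state of the exo meta path and O1 with a charge of -0.51 e at the transition state of the endo meta path. For the two para paths I have O1 with a charge of -0.49 e at the transition state of the exo para path and O1 with a charge of -0.49 e at the transition state of the endo para path.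

Now I put the two meta paths side by side. The barrier in electronic energy above the separated molecules at ωB97M-V/def2-TZVP//B3LYP-D3(BJ)/def2-SVP in the gas phase of the endo meta path lies 1.2 kcal/mol below that of the exo meta path. The endo meta path is favoured over the exo meta path, of the paths computed.

I cross the fork to the other pairing. The barrier in electronic energy above the separated molecules at ωB97M-V/def2-TZVP//B3LYP-D3(BJ)/def2-SVP in the gas phase of the endo meta path lies 4.1 kcal/mol below that of the endo para path. For the remaining path, the barrier in electronic energy above the separated molecules at ωB97M-V/def2-TZVP//B3LYP-D3(BJ)/def2-SVP in the gas phase of the endo meta path lies 7.1 kcal/mol below that of the exo para path. The series spans a range of 7.1 kcal/mol between the lowest and the highest value of the barrier in electronic energy above the separated molecules at ωB97M-V/def2-TZVP//B3LYP-D3(BJ)/def2-SVP in the gas phase in the series.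

What about the two sides of the reaction? In rising order of the reaction energy in electronic energy between the separate, relaxed molecules of the two sides at ωB97M-V/def2-TZVP//B3LYP-D3(BJ)/def2-SVP in the gas phase: the endo meta path, -12.2 kcal/mol, and the exo meta path, -12.2 kcal/mol, and the exo para path, -12.0 kcal/mol, and the endo para path, -11.5 kcal/mol, about the same.

One further set of barriers remains. The endo meta path has a barrier of 5.8 kcal/mol in electronic energy above the separated molecules at B3LYP-D3(BJ)/def2-SVP in the gas phase on the endo meta path. The exo meta path has a barrier of 7.8 kcal/mol in electronic energy above the separated molecules at B3LYP-D3(BJ)/def2-SVP in the gas phase on the exo meta path. The endo para path has a barrier of 9.7 kcal/mol in electronic energy above the separated molecules at B3LYP-D3(BJ)/def2-SVP in the gas phase on the endo para path. The exo para path has a barrier of 13.1 kcal/mol in electronic energy above the separated molecules at B3LYP-D3(BJ)/def2-SVP in the gas phase on the exo para path.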